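`CO/[CH:3]=[CH:9]/[CH:6]=[CH:4]/C.FC(F)[CH:7]=[O:5]`

The question: what happens to the barrier and to the transition state of this ring closure when the group on C3 of the diene is changed from methoxy to phenyl?

The methoxy member is drawn as `CO/[CH:3]=[CH:9]/[CH:6]=[CH:4]/C.FC(F)[CH:7]=[O:5]>>CO[C@H:3]1[CH:9]=[CH:6][C@@H:4](C)[O:5][C@H:7]1C(F)F`. Its diene is `C/[CH:4]=[CH:6]/[CH:9]=[CH:3]/OC`, with the methoxy group on the terminus C3 and a methyl group on the other terminus, C4. The phenyl member uses the diene `C/[CH:4]=[CH:6]/[CH:9]=[CH:3]/c1ccccc1`, with a phenyl group on that same C3 and all else alike. The partner in both is the aldehyde `[O:5]=[CH:7]C(F)F`, with a difluoromethyl group on its carbonyl carbon C7. C3-C7 forms and C4-O5 forms, so a six-membered ring closes. The changed group therefore sits directly on an atom that gains a bond.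

The forecaster reasoned that a methoxy group on C3 would be a strong lone-pair donor into the diene. That donation should raise the occupied frontier orbital and narrow the gap to the empty carbonyl orbital of the aldehyde. The forecaster argued that the methoxy group would also stabilise a carbocation-like C3. A phenyl group was thought to be a much weaker donor. It should also stabilise the starting diene by extended conjugation, and that conjugation should be lost as C3 becomes tetrahedral. The forecaster concluded that the methoxy member would have the lower barrier, and it guessed a size for the gap between the two.

The setting, unless another is named: electronic energy, ωB97M-V/def2-TZVP//B3LYP-D3(BJ)/def2-SVP, the gas phase, with a barrier measured from the separated molecules. On the order of the two barriers, the blind forecast that the methoxy member would have the lower barrier does not hold: the barrier in electronic energy above the separated molecules at ωB97M-V/def2-TZVP//B3LYP-D3(BJ)/def2-SVP in the gas phase for the phenyl member, 17.6 kcal/mol, is lower than that for the methoxy member, 20.5 kcal/mol. The blind forecast of 2.5 kcal/mol for the gap by which the methoxy member would lie below the other, both barriers taken in electronic energy above the separated molecules at ωB97M-V/def2-TZVP//B3LYP-D3(BJ)/def2-SVP in the gas phase, came out 5.4 kcal/mol too large. Read from the methoxy member to the phenyl member, the barrier in electronic energy above the separated molecules at ωB97M-V/def2-TZVP//B3LYP-D3(BJ)/def2-SVP in the gas phase of the phenyl member lies 2.9 kcal/mol below that of the methoxy member.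

Now the transition states. The calculated structure of each member is endo, with the reacting atoms in a ring of six atoms. C3 carries the changed group. The bonds to ask about are C3-C7 and then C4-O5. Bond orders are Wiberg bond orders in the IAO basis, at B3LYP-D3(BJ)/def2-SVP. The two forming bonds can now be set side by side: the two members are about the same in the mean share of their change in bond order that the two forming bonds have made, the share of its change in bond order that C3-C7 has made, the share of its change in bond order that C4-O5 has made and the synchronicity, all at the transition state. As for the place on the path, the transition state is central in both members. At the product end of the step, the reaction energy in electronic energy between the separate, relaxed molecules of the two sides at ωB97M-V/def2-TZVP//B3LYP-D3(BJ)/def2-SVP in the gas phase for the phenyl member, -32.9 kcal/mol, is lower than that for the methoxy member, -29.9 kcal/mol. Last come the energies from the geometry's own method: the barrier in electronic energy above the separated molecules at B3LYP-D3(BJ)/def2-SVP in the gas phase for the methoxy member, 13.4 kcal/mol, is higher than that for the phenyl member, 11.8 kcal/mol.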